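`C[C@@:4]1([CH:3]=O)[CH:6]=[CH:7][CH:2]=[C:9]1C1CCCC1>>C[C:4]1=[CH:6][CH:7]=[CH:2][C@:9]1(C1CCCC1)[CH:3]=O`

`C[C@@:4]1([CH:3]=O)[CH:6]=[CH:7][CH:2]=[C:9]1c1ccccc1Cl>>C[C:4]1=[CH:6][CH:7]=[CH:2][C@:9]1(c1ccccc1Cl)[CH:3]=O`

Taken from left to right as drawn, the one reaction is a [1,5]-sigmatropic shift of an acyl group around a cyclopentadiene ring and so is the other.

One group is swapped between the two structures: C9 carries a cyclopentyl ring in the cyclopentyl member and a 2-chlorophenyl ring in the 2-chlorophenyl member. Each left-hand side is a five-membered carbon ring with two double bonds in the ring. On that side, in both members, C4 is the quaternary ring carbon: it holds a methyl group and the formyl group, attached through C3. The ring double bonds lie between C7 and C6 and between C9 and C2. On each right-hand side, C9 is the quaternary ring carbon, holding the changed group and the formyl group, and C4 holds the methyl group alone.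

The bond changes are the same in both members. C3-C9 forms as a new bond, and C3-C4 breaks. C4-C6 rises to a double bond, and so does C2-C7. C9-C2 drops to a single bond, and so does C7-C6.

The changed group stands on C9 on both sides, directly on an atom whose bonds change: C9 takes the new bond to C3 and is a ring neighbour of C4. In the 2-chlorophenyl member, the chlorine stands on the phenyl carbon beside the attachment carbon, three bonds from C9.

The same structures, those optimised in the gas phase, are used in both media; the reaction energies compared are electronic ones, from the single level B3LYP-D3(BJ)/def2-SVP; lower means further towards the negative; at 1.0 kcal/mol or less apart, two reaction energies are too close to call; right-hand side less left-hand side, taken between the reactant and the product, each at its lowest located minimum: that is either member's reaction energy.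

The reaction energies in the gas phase are -0.9 kcal/mol (the cyclopentyl member) and 4.2 kcal/mol (the 2-chlorophenyl member); the difference comes to 5.1 kcal/mol, and the lower value belongs to the cyclopentyl member.

The cyclopentyl member's reaction energy in a conductor-like polarizable continuum model of toluene amounts to -0.9 kcal/mol, the 2-chlorophenyl member's to 3.9 kcal/mol; the difference comes to 4.8 kcal/mol, and the lower value belongs to the cyclopentyl member.

The difference, the 2-chlorophenyl member's reaction energy less the cyclopentyl member's, is what a formal exchange would cost or give: the 2-chlorophenyl member's reaction forwards together with the cyclopentyl member's backwards.

The cyclopentyl member's reaction energy shifts by 0.0 kcal/mol between the gas phase and the conductor-like model of toluene; the 2-chlorophenyl member's shifts by -0.3 kcal/mol; with its sign, the difference is +5.1 kcal/mol before and +4.8 kcal/mol after the change, 0.3 kcal/mol apart.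

From 121 reactions of this class 126 pairs were formed and counted: this change of medium shifts a reaction energy by 0.2 kcal/mol and the difference within a pair by 0.1 kcal/mol, median sizes; in eight pairs out of ten the difference changes by at most 0.3 kcal/mol; for the 60 pairs that can be ranked in the gas phase, the ranking in the conductor-like model of toluene is the same in 56, reversed in none and too close to call in 4; this pair was itself counted.

If a further pair from the class is to be judged, no correction is applied: the difference in the gas phase is taken over in the conductor-like model of toluene, and eight times out of ten that misses by 0.3 kcal/mol or less; in 56 of the 60 ranked pairs the lower member stays the same; single reaction energies are shifted at least twice as much, 0.2 kcal/mol against 0.1 kcal/mol in the median; the accuracy of the continuum model is not what these counts test.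

In this pair the difference changes by 0.3 kcal/mol, within the rule's 0.3 kcal/mol; in the gas phase as in the conductor-like model of toluene, the lower reaction energy belongs to the cyclopentyl member.

How often such an estimate holds was counted on some computed cases of the class; for further cases it may hold less often.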